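Given the step `[CH:7]#[N+:5][CH2-:3].COC(OC)[C:9](C)=[CH2:2]>>COC(OC)[C@@:9]1(C)[CH2:3][N:5]=[CH:7][CH2:2]1`, how high is the barrier, how long are the two forming bonds at the transition state, and where on the path does that transition state lie?

The forecaster could see the structures and the bonds that change; it could see no number from the calculation. The step drawn here, read from left to right, is a 1,3-dipolar cycloaddition of a nitrile ylide to an alkene. Partner A is `[CH:7]#[N+:5][CH2-:3]`, which bears C3, N5 and C7, and partner B is `[CH2:2]=[C:9](C)C(OC)OC`, which bears C2 and C9. In the drawing, C7 carries one hydrogen and is triply bonded to N5, and N5 is bonded to C3, a carbon with a formal negative charge. C2 is the terminal methylene of a carbon-carbon double bond, and C9 bears a methyl group and a carbon with two methoxy groups. Two bonds form, C7-C2 and C3-C9, and C2-C9 drops to a single bond. The product holds a five-membered ring with a carbon-nitrogen double bond.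

The forecaster reasoned that partner A would be a highly reactive dipole with a low intrinsic barrier against a simple alkene. It judged that the groups on C9 would neither strongly withdraw nor donate electrons. It reasoned that C3 would have to attach to a carbon that becomes quaternary. The forecaster concluded that the barrier should stand somewhat above that of the parent dipole with ethylene. The forecaster expected C7-C2 to be the shorter of the two bonds at the transition state, since C2 would be the open end. It expected C3-C9 to be the longer. The forecaster reasoned that so reactive a dipole in a strongly exothermic reaction should reach its transition state early along the path.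

Now the calculation. The setting, unless another is named: enthalpy, ωB97X-D/def2-TZVP//B3LYP-D3(BJ)/def2-SVP, the gas phase, with a barrier measured from the separated molecules. What do the frontier orbitals of the two partners offer? The first molecule has the HOMO of partner A at -5.8 eV at B3LYP-D3(BJ)/def2-SVP, with the LUMO of partner A at -0.5 eV at B3LYP-D3(BJ)/def2-SVP. The second has the HOMO of partner B at -6.9 eV at B3LYP-D3(BJ)/def2-SVP, with the LUMO of partner B at 0.2 eV at B3LYP-D3(BJ)/def2-SVP. Set across the two molecules, the gap from the HOMO of partner B to the LUMO of partner A at B3LYP-D3(BJ)/def2-SVP, 6.4 eV, is larger than the gap from the HOMO of partner A to the LUMO of partner B at B3LYP-D3(BJ)/def2-SVP, 6.0 eV.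

How high is the climb? On the geometries optimised at B3LYP-D3(BJ)/def2-SVP, the saddle point's and those of the minima on both sides, the barrier in enthalpy above the separated molecules in the gas phase comes to 6.2 kcal/mol at B3LYP-D3(BJ)/def2-SVP, 4.8 kcal/mol at B3LYP-D3(BJ)/6-31G(d), 5.5 kcal/mol at M06-2X/6-31G(d), 7.3 kcal/mol at PBE0-D3(BJ)/def2-TZVP and 10.7 kcal/mol at ωB97X-D/def2-TZVP. The blind forecast of 9.0 kcal/mol for the barrier in enthalpy above the separated molecules at ωB97X-D/def2-TZVP//B3LYP-D3(BJ)/def2-SVP in the gas phase was 1.7 kcal/mol too low, which counts as a hit. Beyond the barrier lies the product, with a -69.6 kcal/mol reaction energy in enthalpy between the separate, relaxed molecules of the two sides at ωB97X-D/def2-TZVP//B3LYP-D3(BJ)/def2-SVP in the gas phase.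

What does reaching the transition state cost each partner? The calculation assigns an electronic distortion energy of partner A of 11.1 kcal/mol at B3LYP-D3(BJ)/def2-SVP in the gas phase. For the other molecule it assigns an electronic distortion energy of partner B of 6.2 kcal/mol at B3LYP-D3(BJ)/def2-SVP in the gas phase. Opposite these two stands an electronic interaction energy of -12.1 kcal/mol between the two distorted partners at the transition state at B3LYP-D3(BJ)/def2-SVP in the gas phase.

Next comes the geometry. The path runs in one stage, through a saddle point with a single imaginary frequency of 392i cm-1. The two new bonds end up as a C7-C2 distance of 1.51 Å at the product end of the path and a C3-C9 distance of 1.56 Å. The optimised transition state has a C7-C2 distance of 2.39 Å at the transition state. The forecast of 2.20 Å for C7-C2 was 0.19 Å too short. The other new bond stands at a C3-C9 distance of 2.49 Å. The forecast of 2.55 Å for C3-C9 was 0.06 Å too long, which counts as a hit. Side by side, C7-C2 at the transition state, 2.39 Å, is shorter than C3-C9, 2.49 Å.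

Charges are IAO charges and bond orders are Wiberg bond orders in the IAO basis, at B3LYP-D3(BJ)/def2-SVP. How much charge has moved between the partners, and how far have the bonds come? Partner A has given up 0.10 e of charge at the transition state, and partner B has taken up 0.10 e of charge at the transition state. The new bonds show a bond order of 0.27 for C7-C2 at the transition state and a bond order of 0.23 for C3-C9. Of the bonds already present, the structure shows a bond order of 1.65 for C2-C9 and a bond order of 1.46 for N5-C3. C7-C2 has made 26% of its change in bond order, and C3-C9 has made 23% of its change in bond order. On average the two forming bonds stand at 25% of their change in bond order. The blind forecast that the transition state would be early holds: the transition state is early.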